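A: The forecaster could see the two drawn structures, `C=C(C)N(N)CC=O` and `[H]/N=N/CC(O)C(=C)C`, the list of bonds that change, the level and the medium. No number of the calculation was in view.

B: What do the structures themselves say?

A: The labelled reaction is `C=[C:6](C)[N:7](C[CH:8]=[O:9])[NH2:2]>>[H]/[N:2]=[N:7]/C[CH:8]([OH:9])[C:6](=C)C`. C6-C8 forms and O9-H2 forms. N7-C6 breaks and N2-H2 breaks. The six atoms H2, N2, N7, C6, C8 and O9 make up the ring of reacting atoms.

B: How did the reasoning run from there?

A: The forecaster reasoned that the isopropenyl carbon would be a poor migrating group. It reasoned that this carbon would have to leave nitrogen like a vinyl anion while attacking the aldehyde carbon. The forecaster judged the carbon-nitrogen bond to be a fairly strong single bond. The hydrogen transfer was expected to be the easier part. From a heavy-atom bond to be broken with no strong help from polarisation, the forecaster inferred its value for the barrier.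

B: And the geometry at the saddle point?

A: The hydrogen was expected to sit roughly midway between nitrogen and oxygen. The forecaster pictured the carbon-nitrogen bond as elongated yet still partly intact. Since it thought the bond changes balanced, it expected a central transition state.

B: Then the optimised geometry. Where does the carbon-nitrogen bond start?

A: The starting minimum has N7-C6 measuring 1.40 Å at the reactant end of the path, and the saddle point has N7-C6 measuring 2.12 Å at the transition state. On that distance, the forecast of 1.95 Å for N7-C6 is 0.17 Å shorter than the calculated value.

B: The bond to hydrogen?

A: It begins with N2-H2 measuring 1.03 Å at the reactant end of the path and the calculation finds N2-H2 measuring 1.07 Å at the transition state. The forecast of 1.25 Å for N2-H2 is 0.18 Å longer than the calculated value.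

B: What of the two forming bonds?

A: The same structure shows C6-C8 measuring 1.96 Å and O9-H2 measuring 1.67 Å. It thus has the hydrogen nearer to nitrogen than the roughly midway position that was forecast. It carries a single imaginary frequency of 591i cm-1.

B: How far has each bond come? State the conventions.

A: For what follows, the charges are IAO charges and the bond orders are of Wiberg's kind, in the IAO basis, at B3LYP-D3(BJ)/def2-SVP. In the carbon shift, N7-C6 has covered 69% of the way to its product bond order at the transition state, and C6-C8 has covered 49% of the way to its product bond order. In the hydrogen transfer, N2-H2 has covered 18% of the way to its product bond order, and O9-H2 has covered 17% of the way to its product bond order.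

B: And over all four?

A: On average the four forming and breaking bonds stand at 39% of their change in bond order. As to where the saddle point lies, the blind forecast that the transition state would be central does not hold: the transition state is early.

B: Does the path show stages?

A: The path has a single stage, and along the path N7-C6 changes before N2-H2.

B: Now the energies. Which convention?

A: Throughout, the level is M06-2X/def2-TZVP//B3LYP-D3(BJ)/def2-SVP in the gas phase and the energies are given in electronic energy, unless something else is named; a barrier is counted from the minimum at the reactant end of the path. Between the two ends the computation yields a 6.0 kcal/mol reaction energy in electronic energy between the minima at the two ends of the path at M06-2X/def2-TZVP//B3LYP-D3(BJ)/def2-SVP in the gas phase.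

B: How high is the climb at the other levels?

A: One finds a barrier of 64.3 kcal/mol in electronic energy above the minimum at the reactant end of the path at B3LYP-D3(BJ)/def2-SVP in the gas phase. Next comes a barrier of 69.8 kcal/mol in electronic energy above the minimum at the reactant end of the path at ωB97M-V/def2-TZVP//B3LYP-D3(BJ)/def2-SVP in the gas phase.

B: And the one to be judged?

A: That is a barrier of 70.6 kcal/mol in electronic energy above the minimum at the reactant end of the path at M06-2X/def2-TZVP//B3LYP-D3(BJ)/def2-SVP in the gas phase. The blind forecast of 40.0 kcal/mol for the barrier in electronic energy above the minimum at the reactant end of the path at M06-2X/def2-TZVP//B3LYP-D3(BJ)/def2-SVP in the gas phase lies 30.6 kcal/mol under the calculated value.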